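Start at the reactant end of the path, where every bond is still as drawn, with the whole change in view: `C[Si](C)(C)O[C:4](=[CH2:5])[CH2:7][S@@:8](C)=[O:3]>>C[Si](C)(C)O[C:4]([CH2:5][O:3][S:8]C)=[CH2:7]`. The step drawn here, read from left to right, is a [2,3]-sigmatropic rearrangement of an allylic sulfoxide or selenoxide (the Mislow-Evans type).

Read the left-hand structure the way you would read any substrate, atom by atom. C4 is the middle carbon of the allyl unit. It carries a trimethylsilyloxy group, it is double-bonded to C5, and it is single-bonded to C7. C5 is a bare terminal methylene, with two hydrogens as its sole substituents. C7 is a methylene too, sitting between C4 and the sulfur. S8 carries C7, a methyl group and O3, and the drawing specifies its configuration. O3 is a terminal oxygen, drawn double-bonded to sulfur. The silicon carries three methyl groups and the oxygen on C4, and that silyl group stays off the chain of reacting atoms. That chain runs O3, S8, C7, C4, C5.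

Now the bookkeeping. One bond forms and one breaks. C5-O3 is the new bond, and it joins the two ends of the chain. C7-S8 breaks, which takes the sulfur off the allyl carbon that held it. In between, the allyl double bond shifts position: C4-C7 rises to a double bond, and C5-C4 drops to a single bond.

Then read the right-hand structure the same way. C5 is now a methylene between C4 and O3. C7 has become the terminal methylene, with two hydrogens as its sole substituents. O3 links C5 to S8, and its bond to sulfur is drawn single. S8 keeps its methyl group and is now bonded to two atoms, with its configuration unmarked. C4 keeps the trimethylsilyloxy group and stays a doubly bonded carbon, now with C7 as its partner. The silyl group and the methyl group on sulfur come through as drawn on the left. For anyone planning a synthesis, the net change as drawn is simple to state: a carbon-sulfur bond at one end of the allyl unit is traded for a carbon-oxygen bond at the opposite end.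

Energies are electronic, at B3LYP-D3(BJ)/def2-SVP in the gas phase, counted from the minimum at the reactant end of the path; how far a bond has come means the share made of its change in Wiberg bond order between the path's two ends. This step's barrier is 16.7 kcal/mol and its reaction energy -8.8 kcal/mol. The saddle point has C5-O3 at 2.12 Å (bond order 0.33) and C7-S8 at 2.54 Å (bond order 0.31). On the mean the two forming and breaking bonds have come 49% of their way at the saddle point; the 43 steps of its class computed alike show a median of 45%, eight of ten between 39% and 48%: this step lies at the upper edge of that span, within a point of its end. Halved at the median of their reaction energies, -10.6 kcal/mol, these steps show a median of 42% at the saddle points of the more downhill half and of 47% in the other half: in this class the bonds have come less far at the saddle points of the more downhill steps; this step is of the less downhill half. Its class beside two others computed alike, in the order of their median reaction energies; each gives that median and the median of how far the bonds have come at the saddle points: an intramolecular Diels-Alder reaction, 333 steps: -36.3 kcal/mol, 35%; this step's class, 43 steps: -10.6 kcal/mol, 45%; a retro-Diels-Alder loss of an alkene from a bicyclooctadiene to an arene, 108 steps: -5.2 kcal/mol, 51%. Eight of ten or more of the steps of this step's class keep within 6 points of its median; allow for as much on a next step of the class; less far the more downhill that next step is. Oxidised sulfur needs a larger basis than def2-SVP. On the same geometries the more reliable ωB97M-V/def2-TZVP gives this step a barrier of 31.0 kcal/mol and a reaction energy of +2.1 kcal/mol. In electronic energy the step is therefore uphill, not downhill. At ωB97M-V/def2-TZVP the median reaction energy for this step's class would be about -2 kcal/mol in place of -10.6 kcal/mol. In solution an allylic sulfoxide is as a rule more stable than its sulfenate, so that rearrangement usually runs slightly uphill.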